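`CO[C:4](=[O:5])[CH-:1][N+:2]#[C:6]c1cccc(C#N)c1`

One thing differs between the two structures: the group on C6. I write the first one down: `CO[C:4](=[O:5])[CH-:1][N+:2]#[C:6]c1cccc(C#N)c1`. There C6 carries 3-cyanophenyl. Now the second: `CO[C:4](=[O:5])[CH-:1][N+:2]#[C:6]c1ccc(F)cc1`. Here C6 carries 4-fluorophenyl. Everything else matches, atom for atom, the ester group included.

Where does that change sit? I follow the step as drawn: `CO[C:4](=[O:5])[CH-:1][N+:2]#[C:6]c1cccc(C#N)c1>>CO[c:4]1[o:5][c:6](-c2cccc(C#N)c2)[n:2][cH:1]1`. The carbonyl oxygen O5 reaches over to C6, and C6-O5 forms. C6 is a reacting atom. It gains a bond, and the aryl group is attached directly to it. The cyano group and the fluorine are substituents on that aryl ring. The other member does the same thing: `CO[C:4](=[O:5])[CH-:1][N+:2]#[C:6]c1ccc(F)cc1>>CO[c:4]1[o:5][c:6](-c2ccc(F)cc2)[n:2][cH:1]1`.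

I check what else the drawing demands. C4-O5 drops to a single bond. C1-C4 gains double-bond character. C6-N2 starts out drawn as a triple bond and ends up inside the ring. The product holds a five-membered ring with oxygen and nitrogen in it.

I have three questions now. Does swapping the aryl group on C6 touch the barrier at all, and in which direction? Does the new bond look any different at the two saddle points? Where does each step end?

Barrier first, and I need the convention for it. What follows is electronic energy at ωB97M-V/def2-TZVP on geometries from B3LYP-D3(BJ)/def2-SVP in the gas phase, with each barrier counted from the reactant at its lowest located minimum, wherever nothing else is named. Comparing the pair, from the 4-fluorophenyl member to the 3-cyanophenyl member the barrier in electronic energy above the reactant at its lowest located minimum at ωB97M-V/def2-TZVP//B3LYP-D3(BJ)/def2-SVP in the gas phase goes down by 1.2 kcal/mol, from 7.2 kcal/mol to 6.0 kcal/mol.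

On to the saddle points. I need one definition here: by bond order is meant the Wiberg bond order in the IAO basis, at B3LYP-D3(BJ)/def2-SVP. For the position on the path, the calculation has this: the transition state is early in both members.

The bond to ask about is C6-O5, the one that ends on the carbon carrying the changed group. How long is it, and how far has it come in each member? Looking at both structures, the two members are about the same in the C6-O5 distance and the share of its change in bond order that C6-O5 has made, all at the transition state.

Now the far end of the path, the finished ring. For the two products, the reaction energy in electronic energy between the reactant and the product, each at its lowest located minimum at ωB97M-V/def2-TZVP//B3LYP-D3(BJ)/def2-SVP in the gas phase for the 3-cyanophenyl member, -32.6 kcal/mol, is lower than that for the 4-fluorophenyl member, -30.7 kcal/mol.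

I take one more look at the barriers, this time at the level that made the geometries. There, the barrier in electronic energy above the reactant at its lowest located minimum at B3LYP-D3(BJ)/def2-SVP in the gas phase for the 3-cyanophenyl member, 6.0 kcal/mol, is lower than that for the 4-fluorophenyl member, 7.1 kcal/mol.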